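Look at `[H]/[N:5]=[C:4](/[CH:3]=[CH:2]/N)[NH2:9]` and read off what sits around the reacting atoms. C4 carries three things: the imine nitrogen N5, the amino nitrogen N9, and the carbon C3. C3 is doubly bonded to C2, and C2 bears an amino group of its own. Now look at `N[CH:2]([CH:3]=[C:4]=[NH:5])[NH2:9]`. Where has N9 gone? It sits on C2, which now holds two amino groups, and C4 is left with only C3 and N5 as neighbours.

So which bonds have to change? N9-C2 forms and C4-N9 breaks: the amino group moves from one end of the three-carbon chain to the other. C3-C2 drops to a single bond, and C4-C3 rises to a double bond. What does that mean for the shape of the saddle point? The atoms C2, C3, C4 and N9 form a four-membered ring there, and the bond from C4 to N5 lies outside it.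

You now have two open questions. How high is the barrier for this migration? And how does the number depend on the level at which you ask for it? You need a convention for that, and here it is: energies are given in electronic energy at B3LYP-D3(BJ)/def2-SVP in the gas phase, unless something else is named, and a barrier is counted from the minimum at the reactant end of the path. The saddle point and the minima on both sides of it were optimised at B3LYP-D3(BJ)/def2-SVP; every other level is a single point on those structures.

Start with the geometry's own level, for which the calculation finds a barrier in electronic energy above the minimum at the reactant end of the path at B3LYP-D3(BJ)/def2-SVP in the gas phase that comes to 54.9 kcal/mol. What lies at the other end of the path? There you meet a reaction energy in electronic energy between the minima at the two ends of the path at B3LYP-D3(BJ)/def2-SVP in the gas phase that comes to 25.8 kcal/mol.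

Next, take away the dispersion term and keep the basis set: going from B3LYP-D3(BJ)/def2-SVP to B3LYP/def2-SVP//B3LYP-D3(BJ)/def2-SVP, in electronic energy in the gas phase, moves the barrier, counted from the minimum at the reactant end of the path, by 0.4 kcal/mol, which counts as about the same. Then turn to the two levels with the triple-zeta basis set. For one of them, going from B3LYP-D3(BJ)/def2-SVP to M06-2X/def2-TZVP//B3LYP-D3(BJ)/def2-SVP, in electronic energy in the gas phase, moves the barrier, counted from the minimum at the reactant end of the path, by 0.3 kcal/mol, which counts as about the same. For the other, going from B3LYP-D3(BJ)/def2-SVP to ωB97M-V/def2-TZVP//B3LYP-D3(BJ)/def2-SVP, in electronic energy in the gas phase, moves the barrier, counted from the minimum at the reactant end of the path, by 0.9 kcal/mol, which counts as about the same. To see all four barriers side by side: keeping the structures of the saddle point and of the minima on both sides as B3LYP-D3(BJ)/def2-SVP gave them, the barrier in electronic energy above the minimum at the reactant end of the path in the gas phase is 54.9 kcal/mol at B3LYP-D3(BJ)/def2-SVP, 55.3 kcal/mol at B3LYP/def2-SVP, 55.2 kcal/mol at M06-2X/def2-TZVP and 54.0 kcal/mol at ωB97M-V/def2-TZVP.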